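`C[N+:5](=[CH2:4])[N-:6]C(=O)C(F)(F)F.CN(C)C(=O)[C:8]#[CH:7]`

Two bonds have to be made, C4-C8 and N6-C7, in the reaction `C[N+:5](=[CH2:4])[N-:6]C(=O)C(F)(F)F.CN(C)C(=O)[C:8]#[CH:7]>>CN(C)C(=O)[C:8]1=[CH:7][N:6](C(=O)C(F)(F)F)[N:5](C)[CH2:4]1`. None has to be broken outright: what is given up is bond multiplicity at C4-N5 and at C8-C7. The step drawn here, read from left to right, is a 1,3-dipolar cycloaddition of an azomethine imine to an alkyne.

The azomethine imine is a neutral molecule that carries two formal charges on adjacent atoms, the positive one on N5 and the negative one on N6. N5 bears a methyl group and is double-bonded to C4, a methylene carbon. N6 bears a trifluoroacetyl group, attached through its carbonyl carbon, and has no hydrogen. The alkyne has a triple bond between C8 and C7. C7 carries one hydrogen, and C8 carries the carbonyl carbon of a dimethylamide group. The methylene carbon C4 bonds to the amide-bearing carbon C8, and the anionic nitrogen N6 bonds to the hydrogen-bearing carbon C7. C4-N5 drops to a single bond, and C8-C7 is a double bond in the product. The product is a neutral five-membered ring, with no formal charge on N5 or N6. Its two nitrogens are neighbours, and its one ring double bond joins the two former alkyne carbons.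

No structure was relaxed in a solvent model: each such model acts on the gas-phase geometries as they are; all barriers rest on electronic energies from B3LYP-D3(BJ)/def2-SVP; the zero of every barrier is the separated molecules. For this step a barrier of 2.2 kcal/mol in the gas phase stands beside one of 5.4 kcal/mol in a conductor-like polarizable continuum model of toluene; that makes a shift of +3.2 kcal/mol. With 187 steps of this class counted, the shifts centre on a median of +1.7 kcal/mol, with eight of ten inside +1.0 kcal/mol to +3.0 kcal/mol; this step, itself counted, lies above that span. When a further step of the class is taken up, add 1.7 kcal/mol to its barrier in the gas phase to estimate the one in the conductor-like model of toluene, plus or minus 1.3 kcal/mol, the farthest that the span runs from its median; no error of a continuum model is in that margin, only the spread of the shift; more than half of the median shift is margin here (1.3 kcal/mol of 1.7 kcal/mol): the direction carries to a further step, the size much less so. Taking this step as the case, 2.2 kcal/mol plus 1.7 kcal/mol is 3.9 kcal/mol; in the conductor-like model of toluene the calculation finds 5.4 kcal/mol, and that leaves 1.5 kcal/mol, outside the margin; without the 1.7 kcal/mol of the rule the gap is 3.2 kcal/mol.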